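Three bonds have to be made here and two broken, and the drawing shows which: `O=[N+]([O-])[C:6]1=[CH:5]CCC1.C[C:1](=[O:8])[O:2][OH:9]>>O=[N+]([O-])[C@:6]12CCC[C@H:5]1[O:9]2.C[C:1]([OH:8])=[O:2]`. O9 ends up bonded to both C6 and C5, so C6-O9 and C5-O9 form and a three-membered ring closes. H9 moves across to the other oxygen: H9-O8 forms, and O9-H9 breaks. O9-O2 breaks as well. C6-C5 drops to a single bond, C1-O8 drops to a single bond, and O2-C1 rises to a double bond. The five-membered carbon ring and the nitro group on C6 stay bonded as drawn.

The step drawn here, read from left to right, is an epoxidation of an alkene by a peracid (the Prilezhaev reaction).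

The saddle point of this step and the minima on both sides were optimised at B3LYP-D3(BJ)/def2-SVP in the gas phase. Every other level here is a single point on those same structures. How much does the barrier depend on the level it is read at? Which way does each level shift it, and how far apart do the values lie?

Unless something else is named, barriers are counted from the separated molecules and given in electronic energy, in the gas phase, at B3LYP-D3(BJ)/def2-SVP. Take the levels one functional at a time, beginning with the two that share a basis set of their own. In the calculation, set against B3LYP-D3(BJ)/def2-SVP, B3LYP/6-31G(d)//B3LYP-D3(BJ)/def2-SVP raises the barrier, counted from the separated molecules, by 4.3 kcal/mol; both barriers are in electronic energy in the gas phase. The second of that pair carries the functional of the geometry's level. Here, set against B3LYP-D3(BJ)/def2-SVP, B3LYP-D3(BJ)/6-31G(d)//B3LYP-D3(BJ)/def2-SVP moves the barrier, counted from the separated molecules, by 0.9 kcal/mol: the two values count as about the same; both barriers are in electronic energy in the gas phase. The next level keeps that functional and takes another basis set. On these structures, set against B3LYP-D3(BJ)/def2-SVP, B3LYP-D3(BJ)/def2-TZVP//B3LYP-D3(BJ)/def2-SVP raises the barrier, counted from the separated molecules, by 2.6 kcal/mol; both barriers are in electronic energy in the gas phase. Two different functionals remain, each with its own basis set. In the calculation, set against B3LYP-D3(BJ)/def2-SVP, M06-2X/6-311+G(d,p)//B3LYP-D3(BJ)/def2-SVP raises the barrier, counted from the separated molecules, by 14.1 kcal/mol; both barriers are in electronic energy in the gas phase. The last one comes next: set against B3LYP-D3(BJ)/def2-SVP, ωB97M-V/def2-TZVP//B3LYP-D3(BJ)/def2-SVP raises the barrier, counted from the separated molecules, by 12.6 kcal/mol; both barriers are in electronic energy in the gas phase.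

Those are the differences. The barriers themselves come now, in the same order of levels, with the geometry's own level at the head. Level after level on the same structures (the saddle point and the minima on both sides, from B3LYP-D3(BJ)/def2-SVP), the barrier in electronic energy above the separated molecules in the gas phase reads 13.9 kcal/mol at B3LYP-D3(BJ)/def2-SVP, 18.2 kcal/mol at B3LYP/6-31G(d), 13.0 kcal/mol at B3LYP-D3(BJ)/6-31G(d), 16.5 kcal/mol at B3LYP-D3(BJ)/def2-TZVP, 28.0 kcal/mol at M06-2X/6-311+G(d,p) and 26.5 kcal/mol at ωB97M-V/def2-TZVP.

What about the products against the starting molecules, with everything apart? The geometry's own level gives a reaction energy of -49.3 kcal/mol at B3LYP-D3(BJ)/def2-SVP in the gas phase, in electronic energy, between the separate, relaxed molecules of the two sides. The pair that shares a basis set has a reaction energy of -46.3 kcal/mol at B3LYP/6-31G(d)//B3LYP-D3(BJ)/def2-SVP in the gas phase, in electronic energy, between the separate, relaxed molecules of the two sides and a reaction energy of -46.7 kcal/mol at B3LYP-D3(BJ)/6-31G(d)//B3LYP-D3(BJ)/def2-SVP in the gas phase, in electronic energy, between the separate, relaxed molecules of the two sides. Next comes a reaction energy of -45.7 kcal/mol at B3LYP-D3(BJ)/def2-TZVP//B3LYP-D3(BJ)/def2-SVP in the gas phase, in electronic energy, between the separate, relaxed molecules of the two sides. The two remaining functionals stand at a reaction energy of -56.6 kcal/mol at M06-2X/6-311+G(d,p)//B3LYP-D3(BJ)/def2-SVP in the gas phase, in electronic energy, between the separate, relaxed molecules of the two sides and a reaction energy of -51.8 kcal/mol at ωB97M-V/def2-TZVP//B3LYP-D3(BJ)/def2-SVP in the gas phase, in electronic energy, between the separate, relaxed molecules of the two sides.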